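Which bonds change in this ring, and what do I allow for when I quote its barrier?

Let us take it slowly and begin with the groups in the drawing: `C[C:4]1=[CH:7][CH:9]=[CH:6][C@H:3]1[Si:5](C)(C)C>>C[C:4]1=[CH:3][C@H:6]([Si:5](C)(C)C)[CH:9]=[CH:7]1`. In the reactant, C3 is the saturated ring carbon, and it bears a hydrogen and a trimethylsilyl group, attached through Si5. One of its ring neighbours, C4, bears a methyl group and no hydrogen. Its other ring neighbour, C6, bears one hydrogen, and the remaining ring carbons, C7 and C9, bear one hydrogen each. The step drawn here, read from left to right, is a [1,5]-sigmatropic shift of a silyl group around a cyclopentadiene ring.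

Now go around the reactant with me. Its ring has five carbon atoms. Starting from the carbon that bears silicon, the atoms run C3, C4, C7, C9, C6, and C6 is bonded back to C3. The double bonds as drawn are C7-C4 and C6-C9, with the single bond C9-C7 between them.

Take the silicon next. In this step Si5-C3 breaks and Si5-C6 forms. C3 and C6 are directly bonded to each other in both drawings, so the trimethylsilyl group ends one ring bond away from where it began. In the ring, C3-C4 rises to a double bond, C9-C7 rises to a double bond, C6-C9 drops to a single bond and C7-C4 drops to a single bond.

In the product, C6 is the saturated ring carbon, bearing a hydrogen and the trimethylsilyl group, and C3 bears one hydrogen. The methyl group on C4 and the three methyl groups on silicon are the same in both drawings.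

Gas phase, electronic energies, barriers from the reactant at its lowest located minimum; the geometries come from B3LYP-D3(BJ)/def2-SVP. 15.5 kcal/mol at B3LYP-D3(BJ)/def2-SVP, 14.0 kcal/mol at ωB97M-V/def2-TZVP: this step's barrier moves by -1.5 kcal/mol between the two. Among the 212 steps of its class computed alike the median move is -1.7 kcal/mol; between -2.6 kcal/mol and -1.3 kcal/mol lie eight of ten: this step lies inside that span. Add the class's median to a barrier at B3LYP-D3(BJ)/def2-SVP: in eight of ten or more of these steps the sum lay within 0.9 kcal/mol of the barrier at ωB97M-V/def2-TZVP; on a next step of the class allow for as much. This step's own sum, 13.8 kcal/mol, misses its barrier at ωB97M-V/def2-TZVP by 0.2 kcal/mol: within the allowance.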